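Let us put the two reactants side by side on the board: `C=[C:3]([O:7]C)/[C:5](N)=[CH:9]\N` for the amino member and `C=[C:3]([O:7]C)/[C:5](N)=[CH:9]\C` for the methyl member. In both, C3 carries the methoxy oxygen O7 and a terminal methylene group, C5 carries an amino group, and C9 is the outer carbon of the second double bond. The one thing that varies is the group on C9, amino in one case and methyl in the other. C9 is itself a reacting atom: the C9-O7 bond forms there, while C3-O7 breaks. In the drawn products, `C=[C:3]=[C:5](N)[CH:9](N)[O:7]C` and `C=[C:3]=[C:5](N)[C@@H:9](C)[O:7]C`, C3 is the middle carbon of an allene and C9 has four single bonds. The reacting atoms C3, C5, C9 and O7 make up a ring of four atoms at the transition state.

What would one expect from the drawings alone? The forecaster pictured a polarised transition state, with positive charge expected over C3, C5 and C9 and the matching negative charge expected on O7. It reasoned that whatever supports positive charge at C9 should bring the barrier down. The amino group on C5 should help both members equally, in the forecaster's view. The forecaster argued that a nitrogen lone pair directly on C9 should support that charge better than a methyl group could. It thought that the same amino group would also stabilise the reactant somewhat, but that this would be outweighed.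

Now we need energies, and a convention for them: energies are given in electronic energy at B3LYP-D3/TZVP in the gas phase, unless something else is named, and a barrier is counted from the reactant as the data set optimised it on its own. The energies are the RGD1 data set's own, at B3LYP-D3/TZVP; the set assigned each saddle point to its reaction with a trained classifier and reports no path followed from any of them at a DFT level; bond orders and charges are ours, at B3LYP-D3(BJ)/def2-SVP on the data set's geometries.

On which member comes out beneath the other: the blind forecast that the amino member would have the lower barrier holds: the barrier in electronic energy at B3LYP-D3/TZVP in the gas phase (above the reactant as the data set optimised it on its own) for the methyl member, 83.0 kcal/mol, is higher than that for the amino member, 73.6 kcal/mol. The calculation puts the two barriers apart as follows: the barrier in electronic energy at B3LYP-D3/TZVP in the gas phase (above the reactant as the data set optimised it on its own) of the amino member lies 9.4 kcal/mol below that of the methyl member. On the size of that gap: the blind forecast of 5.0 kcal/mol for the gap by which the amino member would lie below the other, both barriers taken in electronic energy at B3LYP-D3/TZVP in the gas phase (above the reactant as the data set optimised it on its own), came out 4.4 kcal/mol too small.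

Next we look at each saddle point, beginning at the carbon that was changed. For the forming bond the calculation gives this: C9-O7 at the transition state of the amino member, 2.25 Å, is longer than that bond at the transition state of the methyl member, 2.13 Å. For the breaking bond, C3-O7 at the transition state of the amino member, 2.16 Å, is longer than that bond at the transition state of the methyl member, 2.10 Å. Before we speak of progress and charge, a word on definitions: the charges are IAO charges and the bond orders are of Wiberg's kind, in the IAO basis, at B3LYP-D3(BJ)/def2-SVP on the data set's geometries. Within each member we compare the two bonds to O7: C3-O7 is further along than C9-O7 at the transition state of the amino member, and at the transition state of the methyl member, C9-O7 is less advanced than C3-O7. On position, the transition state is central in both members.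

Then the charges on the reacting atoms. At the substituted carbon, the charge on C9 at the transition state of the amino member, 0.11 e, is more positive than that at the transition state of the methyl member, 0.02 e. At the carbon that gives up the oxygen, the charge on C3 at the transition state of the methyl member, 0.14 e, and that at the transition state of the amino member, 0.14 e, are about the same. On the product side, the reaction energy in electronic energy at B3LYP-D3/TZVP in the gas phase (between the molecules of the two sides, each as the data set optimised it on its own) for the amino member, 16.6 kcal/mol, is higher than that for the methyl member, 13.7 kcal/mol. That leaves the migrating oxygen, where the calculation finds that the charge on O7 at the transition state of the amino member, -0.59 e, is more negative than that at the transition state of the methyl member, -0.50 e. Does the charge on O7 go along with the barrier here?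

In this pair the lower barrier in electronic energy at B3LYP-D3/TZVP in the gas phase goes with the more negative charge on O7 at the transition state.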